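The question: for `Clc1cccc([N:5]=[N+:8]=[N-:6])c1.N#CC[CH:9]=[CH2:3]>>N#CC[C@@H:9]1[N:6]=[N:8][N:5](c2cccc(Cl)c2)[CH2:3]1`, how high is the barrier at each of several levels of theory, and what separates each level from the level of the geometry?

Two new bonds have to be made, N5-C3 and N6-C9. As drawn, no bond breaks outright. C3-C9 drops to a single bond, and N5-N8 drops to a single bond. C3 is the methylene end of the alkene, and C9 is the carbon with the cyanomethyl side chain. N5 carries the chlorophenyl ring, N8 is the middle nitrogen of the azide, and N6 is its terminal nitrogen. C3 joins N5 and C9 joins N6, so the drawn product has a five-membered ring of C3, C9, N6, N8 and N5. As drawn, from left to right, this step is a 1,3-dipolar cycloaddition of an azide to an alkene.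

At the saddle point the reacting atoms form a ring of five atoms. That saddle point and the minima on both sides were optimised at B3LYP-D3(BJ)/def2-SVP, and every other level is a single point on those geometries. What barrier belongs to the geometry's own level? What does each of the other levels give? And what reaction energy goes with each of them?

The setting, unless another is named: electronic energy, B3LYP-D3(BJ)/def2-SVP, the gas phase, with a barrier measured from the separated molecules. The calculation starts from a 12.2 kcal/mol barrier at B3LYP-D3(BJ)/def2-SVP in the gas phase, in electronic energy, above the separated molecules. A second basis set on the same functional gives a 16.0 kcal/mol barrier at B3LYP-D3(BJ)/def2-TZVP//B3LYP-D3(BJ)/def2-SVP in the gas phase, in electronic energy, above the separated molecules. Back on the first basis set, a second functional gives a 12.2 kcal/mol barrier at PBE0-D3(BJ)/def2-SVP//B3LYP-D3(BJ)/def2-SVP in the gas phase, in electronic energy, above the separated molecules. A third functional on that basis set gives a 16.6 kcal/mol barrier at ωB97X-D/def2-SVP//B3LYP-D3(BJ)/def2-SVP in the gas phase, in electronic energy, above the separated molecules. The last level differs in functional and basis set alike, and it gives a 15.3 kcal/mol barrier at M06-2X/6-31G(d)//B3LYP-D3(BJ)/def2-SVP in the gas phase, in electronic energy, above the separated molecules.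

Now the reaction energies, in the same order of levels. The geometry's own level has a -29.3 kcal/mol reaction energy at B3LYP-D3(BJ)/def2-SVP in the gas phase, in electronic energy, between the separate, relaxed molecules of the two sides. The second basis set has a -22.9 kcal/mol reaction energy at B3LYP-D3(BJ)/def2-TZVP//B3LYP-D3(BJ)/def2-SVP in the gas phase, in electronic energy, between the separate, relaxed molecules of the two sides. The second functional has a -37.1 kcal/mol reaction energy at PBE0-D3(BJ)/def2-SVP//B3LYP-D3(BJ)/def2-SVP in the gas phase, in electronic energy, between the separate, relaxed molecules of the two sides. The third functional has a -35.9 kcal/mol reaction energy at ωB97X-D/def2-SVP//B3LYP-D3(BJ)/def2-SVP in the gas phase, in electronic energy, between the separate, relaxed molecules of the two sides. The last level has a -36.0 kcal/mol reaction energy at M06-2X/6-31G(d)//B3LYP-D3(BJ)/def2-SVP in the gas phase, in electronic energy, between the separate, relaxed molecules of the two sides.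

There remain the shifts of the barrier, again level by level. For the second basis set, set against B3LYP-D3(BJ)/def2-SVP, B3LYP-D3(BJ)/def2-TZVP//B3LYP-D3(BJ)/def2-SVP raises the barrier, counted from the separated molecules, by 3.8 kcal/mol; both barriers are in electronic energy in the gas phase. For the second functional, set against B3LYP-D3(BJ)/def2-SVP, PBE0-D3(BJ)/def2-SVP//B3LYP-D3(BJ)/def2-SVP moves the barrier, counted from the separated molecules, by 0.0 kcal/mol: the two values count as about the same; both barriers are in electronic energy in the gas phase. For the third functional, set against B3LYP-D3(BJ)/def2-SVP, ωB97X-D/def2-SVP//B3LYP-D3(BJ)/def2-SVP raises the barrier, counted from the separated molecules, by 4.4 kcal/mol; both barriers are in electronic energy in the gas phase. For the last level, set against B3LYP-D3(BJ)/def2-SVP, M06-2X/6-31G(d)//B3LYP-D3(BJ)/def2-SVP raises the barrier, counted from the separated molecules, by 3.1 kcal/mol; both barriers are in electronic energy in the gas phase.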